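Start with what the forecaster could see: the structures, the list of bonds that change, the level and the medium. What it could not see was any number of the calculation. You stand in the same spot for the moment, so here is the step: `COC(OC)[C@@:2]1(C)[CH2:8][O:3][C:9]1=O>>COC(OC)[C:2](C)=[CH2:8].O=[C:9]=[O:3]`. The step drawn here, read from left to right, is a loss of carbon dioxide from a beta-lactone ([2+2] cycloreversion to an alkene).

Look at the left side with me. The molecule holds a four-membered ring. Going round it you meet C2, C8, O3 and C9. C2 carries a methyl group and a dimethoxymethyl group, C8 is an unsubstituted methylene, and C9 is the carbonyl carbon. On the right you find C2 and C8 joined in an alkene, with C9 and O3 gone off as carbon dioxide. What has to change? C2-C9 breaks and C8-O3 breaks. C2-C8 rises to a double bond, and O3-C9 rises to a double bond.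

How high should the barrier be? The forecaster reasoned that two strong sigma bonds would have to break and that the gain from the alkene and carbon dioxide would arrive only late. The forecaster judged that the methyl group on C2 would help the developing double bond. The forecaster argued that the unsubstituted methylene C8 would stabilise a developing positive charge poorly. It expected the acetal group beside C2 to withdraw electrons mildly. The forecaster concluded that these two drawbacks would push its estimate up a little.

And the saddle point, what should it look like? The forecaster reasoned that C8-O3 would end up the longer of the two stretched bonds. It expected the carboxylate-like fragment to be the better leaving unit and the carbon-oxygen bond to be the weaker one. The forecaster pictured both bonds stretched with the new double bond only partly formed. The forecaster concluded that this would be a central transition state.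

Now turn to the calculation, and take the overall course of the step. The path runs in one stage. Before any energy, you need the ground rules: what follows is free energy (low modes after Grimme, 1 atm) at ωB97M-V/def2-TZVP on geometries from B3LYP-D3(BJ)/def2-SVP in the gas phase wherever nothing else is named, with each barrier counted from the reactant at its lowest located minimum. Set the two sides of the equation against each other and you have a reaction energy in free energy (low modes after Grimme, 1 atm) between the separate, relaxed molecules of the two sides at ωB97M-V/def2-TZVP//B3LYP-D3(BJ)/def2-SVP in the gas phase that comes to -23.7 kcal/mol.

How high is the barrier itself? The barrier in free energy (low modes after Grimme, 1 atm) above the reactant at its lowest located minimum in the gas phase, always with the saddle point and the minima on both sides as optimised at B3LYP-D3(BJ)/def2-SVP, comes to 35.8 kcal/mol at B3LYP-D3(BJ)/def2-SVP, 42.8 kcal/mol at M06-2X/6-31G(d), 38.5 kcal/mol at PBE0-D3(BJ)/def2-TZVP, 39.4 kcal/mol at ωB97X-D/6-311+G(d,p) and 40.1 kcal/mol at ωB97M-V/def2-TZVP. The blind forecast of 42.0 kcal/mol for the barrier in free energy (low modes after Grimme, 1 atm) above the reactant at its lowest located minimum at ωB97M-V/def2-TZVP//B3LYP-D3(BJ)/def2-SVP in the gas phase was 1.9 kcal/mol too high, which counts as a hit.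

What does a surrounding medium do to that barrier? Going from the gas phase to the SMD (solvation model based on density) continuum model of acetonitrile at B3LYP-D3(BJ)/def2-SVP, in electronic energy, lowers the barrier, counted from the reactant at its lowest located minimum, by 1.7 kcal/mol. The second medium gives a different answer: going from the gas phase to the SMD (solvation model based on density) continuum model of toluene at B3LYP-D3(BJ)/def2-SVP, in electronic energy, moves the barrier, counted from the reactant at its lowest located minimum, by 0.6 kcal/mol, which counts as about the same.

Back to the ring, one bond at a time. For the carbon-carbon bond the optimised structures have C2-C9 at 1.54 Å at the reactant end of the path and C2-C9 at 1.82 Å at the transition state. The forecast of 2.05 Å for C2-C9 was 0.23 Å too long. For the carbon-oxygen bond you find C8-O3 at 1.46 Å at the reactant end of the path and C8-O3 at 2.09 Å at the transition state. The forecast of 2.15 Å for C8-O3 was 0.06 Å too long, which counts as a hit.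

Lengths tell you about atoms, so now look at the electrons. By bond order is meant the Wiberg bond order in the IAO basis, by charge the IAO charge, at B3LYP-D3(BJ)/def2-SVP. What do the two breaking bonds show? The computed structure has C2-C9 with a bond order of 0.50 at the transition state and C8-O3 with a bond order of 0.25. On the side of the new double bonds stand C2-C8 with a bond order of 1.27 and O3-C9 with a bond order of 1.48. The departing pair of atoms carries a charge of -0.35 e on O3 at the reactant end of the path and a charge of -0.48 e on O3 at the transition state, and its carbon has a charge of 0.53 e on C9 at the reactant end of the path and a charge of 0.59 e on C9 at the transition state.

How far along is each breaking bond? C2-C9 has covered 45% of the way to its product bond order, and C8-O3 has covered 72% of the way to its product bond order. The two breaking bonds have made 59% of their change in bond order on average, with a synchronicity of 0.77 at the transition state. The blind forecast that the transition state would be central holds: this is a central transition state.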